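What actually sits on the reacting atoms in `COC(=O)[C:5]([CH2:3][C@H:4](F)[CH:7]=[CH2:8])=[CH2:2]>>COC(=O)[C:5](=[CH2:3])[CH2:2][CH2:8]/[CH:7]=[CH:4]\F`? The ester group stands on C5, which is doubly bonded to C2 and singly bonded to C3. The fluorine stands on C4, which is joined to C3 and to C7, and C7 is doubly bonded to C8.

The step drawn here, read from left to right, is a Cope rearrangement.

Which bonds have to change? C8-C2 forms and C4-C3 breaks. C7-C4 rises to a double bond, and C3-C5 rises to a double bond. C8-C7 drops to a single bond, and C5-C2 drops to a single bond.

The saddle point and the minima on both sides were optimised at B3LYP-D3(BJ)/def2-SVP, and every other level named here is a single point on those structures. At the saddle point the reacting atoms form a ring of six atoms, a chair. Two things remain to be known. How high is the barrier, and how far does that number differ from level to level?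

The setting, unless another is named: electronic energy, B3LYP-D3(BJ)/def2-SVP, the gas phase, with a barrier measured from the reactant at its lowest located minimum.

Start at the level of the geometry itself, where the calculation finds a 29.1 kcal/mol barrier at B3LYP-D3(BJ)/def2-SVP in the gas phase, in electronic energy, above the reactant at its lowest located minimum. What if the dispersion term is left out? That level brings a 31.9 kcal/mol barrier at B3LYP/def2-SVP//B3LYP-D3(BJ)/def2-SVP in the gas phase, in electronic energy, above the reactant at its lowest located minimum. What of a second basis set under the same functional? This one yields a 28.0 kcal/mol barrier at B3LYP-D3(BJ)/6-31G(d)//B3LYP-D3(BJ)/def2-SVP in the gas phase, in electronic energy, above the reactant at its lowest located minimum. Two remaining levels change functional and basis set at once. One of them returns a 32.3 kcal/mol barrier at M06-2X/6-311+G(d,p)//B3LYP-D3(BJ)/def2-SVP in the gas phase, in electronic energy, above the reactant at its lowest located minimum. The other returns a 34.0 kcal/mol barrier at ωB97X-D/def2-TZVP//B3LYP-D3(BJ)/def2-SVP in the gas phase, in electronic energy, above the reactant at its lowest located minimum.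

Now the two ends of the step: what separates reactant from product? The level of the geometry puts down a -0.7 kcal/mol reaction energy at B3LYP-D3(BJ)/def2-SVP in the gas phase, in electronic energy, between the reactant and the product, each at its lowest located minimum. Leaving out the dispersion term brings a 0.9 kcal/mol reaction energy at B3LYP/def2-SVP//B3LYP-D3(BJ)/def2-SVP in the gas phase, in electronic energy, between the reactant and the product, each at its lowest located minimum. The second basis set carries a -0.7 kcal/mol reaction energy at B3LYP-D3(BJ)/6-31G(d)//B3LYP-D3(BJ)/def2-SVP in the gas phase, in electronic energy, between the reactant and the product, each at its lowest located minimum. The remaining two levels carry a 0.9 kcal/mol reaction energy at M06-2X/6-311+G(d,p)//B3LYP-D3(BJ)/def2-SVP in the gas phase, in electronic energy, between the reactant and the product, each at its lowest located minimum and a 0.3 kcal/mol reaction energy at ωB97X-D/def2-TZVP//B3LYP-D3(BJ)/def2-SVP in the gas phase, in electronic energy, between the reactant and the product, each at its lowest located minimum.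

A careful reader still wants each barrier set against the level of the geometry, one change at a time, and with its direction. As for the dispersion term, at B3LYP-D3(BJ)/def2-SVP, in electronic energy, the D3(BJ) dispersion term lowers the barrier, counted from the reactant at its lowest located minimum, by 2.8 kcal/mol. As for the second basis set, in electronic energy in the gas phase, the change from B3LYP-D3(BJ)/def2-SVP to B3LYP-D3(BJ)/6-31G(d)//B3LYP-D3(BJ)/def2-SVP lowers the barrier, counted from the reactant at its lowest located minimum, by 1.1 kcal/mol. Turning to the remaining levels, in electronic energy in the gas phase, the change from B3LYP-D3(BJ)/def2-SVP to M06-2X/6-311+G(d,p)//B3LYP-D3(BJ)/def2-SVP raises the barrier, counted from the reactant at its lowest located minimum, by 3.2 kcal/mol. Finally, in electronic energy in the gas phase, the change from B3LYP-D3(BJ)/def2-SVP to ωB97X-D/def2-TZVP//B3LYP-D3(BJ)/def2-SVP raises the barrier, counted from the reactant at its lowest located minimum, by 4.9 kcal/mol.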